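On the board we have two partners, `C/[CH:5]=[CH:7]\N` and `C=[C:3](C)[O:8]C`, and one drawn outcome, `C=[C:3](C)[CH:5](C)[CH:7](N)[O:8]C`. Let us start by reading the groups on the reacting atoms. In one partner, C5 and C7 share a double bond; C5 carries a methyl group and C7 carries an amino group. In the other partner, C3 carries a methyl group, a methylene end and a methoxy group, and the oxygen of that methoxy group is O8.

Now we put the two sides next to each other. C3-C5 forms. O8-C7 forms. C3-O8 breaks. C7-C5 drops to a single bond. On the drawn outcome, the methoxy group has gone from C3 to C7, so C7 now holds both the amino group and the methoxy group. C3 keeps its methyl group and its methylene end, and C5 keeps its methyl group. The reacting atoms C3, C5, C7 and O8 form a ring of four atoms at the transition state.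

That leaves us with some open questions. Where on the path does the transition state lie? How high is it? And do these bonds change together or one after the other?

We need two conventions for the numbers: unless something else is named, an energy here is an electronic energy at B3LYP-D3(BJ)/def2-SVP in the gas phase, and a barrier is counted from the complex of the two partners. Likewise, bond orders are Wiberg bond orders in the IAO basis.

Let us look at where the atoms of the ring stand near the start of the stretch: at 1% of the stretch of the path in which the bonds change the electronic energy at B3LYP-D3(BJ)/def2-SVP in the gas phase is 23.9 kcal/mol above the complex of the two partners, with C3-C5 at 2.47 Å (bond order 0.06), O8-C7 at 2.54 Å (0.01), C3-O8 at 1.39 Å (0.98).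

Next we turn to the top of the climb, and to the position of that top. The transition state lies at 44% of the stretch of the path in which the bonds change, and judged by how far the bond changes have come, the transition state is central. How high is it? The saddle point carries a 58.6 kcal/mol barrier in electronic energy above the complex of the two partners at B3LYP-D3(BJ)/def2-SVP in the gas phase. Right beside it stands a 60.8 kcal/mol barrier in electronic energy above the complex of the two partners at ωB97M-V/def2-TZVP//B3LYP-D3(BJ)/def2-SVP in the gas phase.

Now for the sequence: do the bonds change together or one after the other? Along the path O8-C7 lags behind C3-C5, and along the path C3-C5 changes before C3-O8.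

Now we go back to the ring and look at the same three bonds at the saddle point: at 44% of the stretch of the path in which the bonds change the electronic energy at B3LYP-D3(BJ)/def2-SVP in the gas phase is 58.6 kcal/mol above the complex of the two partners, with C3-C5 at 1.62 Å (bond order 0.83), O8-C7 at 2.25 Å (0.19), C3-O8 at 1.70 Å (0.57).

At 44% of that stretch the path is not yet at its end: the energy there lies 68.5 kcal/mol above the minimum at the product end of the path. For the step as a whole, the calculation finds a -9.9 kcal/mol reaction energy in electronic energy between the minima at the two ends of the path at B3LYP-D3(BJ)/def2-SVP in the gas phase.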